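For the step `C[S@:1](=[O:3])[CH2:9]/[CH:6]=[CH:7]/C1CC1>>C[S:1][O:3][C@@H:7](C1CC1)[CH:6]=[CH2:9]`, how high is the barrier, how long are the two changing bonds at the transition state, and where on the path does that transition state lie?

On seeing the structures, the forecaster reasoned that the sulfur, the oxygen and the three allyl carbons would shift in one pericyclic step through a five-membered cyclic transition state. In the reactant, sulfur is bound to a methyl group, to O3 and to C9. C9 is joined to C6, C6 is double-bonded to C7, and C7 carries the cyclopropyl ring. As drawn, C7-O3 forms and C9-S1 breaks. C6-C9 gains double-bond character and C7-C6 drops to a single bond. S1-O3 drops to a single bond as well. As drawn, from left to right, this step is a [2,3]-sigmatropic rearrangement of an allylic sulfoxide or selenoxide (the Mislow-Evans type).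

The forecaster judged the oxygen to be nucleophilic and the carbon-sulfur bond to be weak and polarizable. It reasoned that both bond changes should run smoothly together. The cyclopropyl ring on C7 was thought to act as a mild donor toward partial positive character at that terminus. That group should lower the barrier slightly and should leave the forming carbon-oxygen bond long at the transition state. The forecaster assumed that the reactant end would be the more stable one, so the step should run uphill by a small amount. It concluded that the transition state would be late. The forecaster guessed one value for the barrier and one length for each of the two changing bonds.

The calculation now takes these items in turn. What follows is electronic energy at M06-2X/def2-TZVP on geometries from B3LYP-D3(BJ)/def2-SVP in the gas phase wherever nothing else is named, with each barrier counted from the minimum at the reactant end of the path. The two ends of the path are separated by a reaction energy of 0.1 kcal/mol in electronic energy between the minima at the two ends of the path at M06-2X/def2-TZVP//B3LYP-D3(BJ)/def2-SVP in the gas phase. Turning to the height of the step, the barrier in electronic energy above the minimum at the reactant end of the path in the gas phase, always with the saddle point and the minima on both sides as optimised at B3LYP-D3(BJ)/def2-SVP, comes to 11.8 kcal/mol at B3LYP-D3(BJ)/def2-SVP, 15.2 kcal/mol at B3LYP/6-31G(d), 18.6 kcal/mol at B3LYP-D3(BJ)/def2-TZVP, 25.1 kcal/mol at ωB97M-V/def2-TZVP and 24.5 kcal/mol at M06-2X/def2-TZVP. The blind forecast of 21.0 kcal/mol for the barrier in electronic energy above the minimum at the reactant end of the path at M06-2X/def2-TZVP//B3LYP-D3(BJ)/def2-SVP in the gas phase lies 3.5 kcal/mol under the calculated value.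

Next come the two bonds at the saddle point. The optimised structure has a C7-O3 distance of 2.10 Å at the transition state. The forecast of 2.10 Å for C7-O3 is exactly the calculated value and counts as a hit. That bond ends with a C7-O3 distance of 1.44 Å at the product end of the path. The other bond starts from a C9-S1 distance of 1.88 Å at the reactant end of the path and reaches a C9-S1 distance of 2.53 Å at the transition state. For this one, the forecast of 2.40 Å for C9-S1 is 0.13 Å shorter than the calculated value and counts as a hit.

The motion across the saddle point is the next thing to read. The saddle point carries a single imaginary frequency of 209i cm-1. C7-O3 makes up 61% of the stretching of the two forming and breaking bonds in the imaginary mode, and C9-S1 makes up 39% of the stretching of the two forming and breaking bonds in the imaginary mode.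

How far have the bonds come at that point? Charges are IAO charges and bond orders are Wiberg bond orders in the IAO basis, at B3LYP-D3(BJ)/def2-SVP. The forming and breaking bonds carry a bond order of 0.32 for C7-O3 at the transition state and a bond order of 0.32 for C9-S1. Elsewhere in the ring of reacting atoms the calculation has a bond order of 1.51 for C6-C9, a bond order of 1.41 for C7-C6 and a bond order of 1.15 for S1-O3. C7-O3 has made 34% of its change in bond order, and C9-S1 has made 61% of its change in bond order. At the transition state, C9-S1 is further along than C7-O3. The step has a synchronicity of 0.72 at the transition state. The two forming and breaking bonds have made 47% of their change in bond order on average at the transition state. As for the place of the saddle point on the path, the blind forecast that the transition state would be late does not hold: the saddle point is central.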